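Which bonds have to be made and broken in `[H]/N=[C:2](\C)[CH2:1]/[CH:3]=[NH+:7]\[CH2-:9]>>[H]/N=[C:2](\C)[CH2:9][NH:7][CH:3]=[CH2:1]`, and what does the barrier of that step come to?

C9-C2 has to be made and C2-C1 has to be broken. A carbon-carbon bond forms, a carbon-carbon bond breaks, a carbon-carbon single bond becomes a double bond and a carbon-nitrogen double bond becomes a single bond: this step and the other members of its class, steps that start from one molecule, taken from a public data set and computed anew, share this pattern of bonds. Of a structure only the changing bonds, and which of them have an atom in common, decide on membership; 9 non-hydrogen atoms is the largest member's size.

The reactant is an open chain. At one end stands C2, an imine carbon with a double bond to a nitrogen that bears one hydrogen; C2 also carries a methyl group and a single bond to the methylene carbon C1. C1 is bonded to C3, a carbon with one hydrogen and a double bond to N7. N7 bears one hydrogen and the formal positive charge, and its single bond leads to C9, a methylene carbon with the formal negative charge, at the other end of the chain. The two charges stand on neighbouring atoms, and the molecule as a whole is neutral. Alongside the two bonds named above, C3-C1 rises to a double bond. The product is neutral as well: C9 is now a methylene carbon between C2 and N7, N7 an uncharged nitrogen with one hydrogen, and C1 the methylene end of a vinyl group on N7.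

Gas phase, electronic energies, barriers from the minimum at the reactant end of the path; the geometries come from B3LYP-D3(BJ)/def2-SVP. The barrier of this step: 25.3 kcal/mol at B3LYP/def2-SVP; 24.5 kcal/mol at B3LYP-D3(BJ)/def2-SVP; the move, -0.8 kcal/mol. That move has a median of -1.3 kcal/mol in its class (38 steps computed alike) and runs from -2.1 kcal/mol to -0.4 kcal/mol in eight of ten: this step lies inside that span. What to allow for on a next step of this class computed alike: 0.9 kcal/mol around the barrier at B3LYP/def2-SVP with the class's median added, as in eight of ten or more of these steps. Left as it stands, this step's 25.3 kcal/mol at B3LYP/def2-SVP lies 0.8 kcal/mol from its barrier at B3LYP-D3(BJ)/def2-SVP; the sum with the median, 24.0 kcal/mol, is 0.5 kcal/mol off, within the allowance. This step is itself among the 38 steps counted.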